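Let us put the imine on the board, `C[CH:3](C)[N:1]=[CH2:8]`, and read what sits around the reacting atoms. C3 carries two methyl groups, the hydrogen H3, and the nitrogen N1. N1 in turn is doubly bonded to the methylene carbon C8 and bears no hydrogen of its own. On the other side of the arrow we draw `C[C-:3](C)[NH+:1]=[CH2:8]`. There the former H3 stands on N1, N1 has a formal positive charge, and C3 has a formal negative one with its two methyl groups still in place. As drawn, C3-H3 breaks and N1-H3 forms. C3, N1 and H3 make a three-membered ring at the transition state, and C8 stays outside that ring.

What would one expect from these drawings alone? The forecaster reasoned that nothing outside the molecule helps, so the hydrogen would have to cross a single carbon-nitrogen bond through a tight three-centre arrangement. It reasoned that such a shift should be intrinsically costly, with a strong bond to hydrogen to give up and poor overlap while the hydrogen bridges. The forecaster thought the two methyl groups would help the developing negative carbon only slightly. It also expected the charge-separated product to lie well above the neutral imine, and it reasoned that the transition state should therefore look like the product. On the sequence, the forecaster argued that C3-H3 would have to stretch before H3 could come within reach of N1, so that the breaking would run ahead of the forming. The forecaster pictured one saddle point and no intermediate, so the path should be one continuous stage. From the costly product and the costly three-centre crossing it guessed a very high barrier.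

Now we walk the path. Two conventions go up in the corner of the board. For the energies, the level is B3LYP-D3(BJ)/def2-SVP in the gas phase and the energies are given in electronic energy, unless something else is named; a barrier is counted from the minimum at the reactant end of the path. For the bonding, the charges are IAO charges and the bond orders are of Wiberg's kind, in the IAO basis.

We stop where H3 still belongs to its carbon and ask where it stands relative to N1: 25% into the stretch of the path in which the bonds change, the electronic energy at B3LYP-D3(BJ)/def2-SVP in the gas phase stands at 39.9 kcal/mol above the minimum at the reactant end of the path; N1-H3 is 1.45 Å long (bond order 0.12), C3-H3 is 1.22 Å long (0.75).

Where along this stretch does the top of the hill come? We find that the transition state comes at 63% of the stretch of the path in which the bonds change. At the top the calculation gives a barrier in electronic energy above the minimum at the reactant end of the path at B3LYP-D3(BJ)/def2-SVP in the gas phase that comes to 62.9 kcal/mol. With the second functional on the same geometries we get a barrier in electronic energy above the minimum at the reactant end of the path at ωB97M-V/def2-TZVP//B3LYP-D3(BJ)/def2-SVP in the gas phase that comes to 68.2 kcal/mol. As for the height, the blind forecast of 62.0 kcal/mol for the barrier in electronic energy above the minimum at the reactant end of the path at B3LYP-D3(BJ)/def2-SVP in the gas phase was 0.9 kcal/mol too low, which counts as a hit. On the position of the saddle point, the blind forecast that the transition state would be late holds: judged by how far the bond changes have come, the transition state is late.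

Next we look past the top, again at the two bonds that hold H3: 75% into the stretch of the path in which the bonds change, the electronic energy at B3LYP-D3(BJ)/def2-SVP in the gas phase stands at 60.5 kcal/mol above the minimum at the reactant end of the path; N1-H3 is 1.11 Å long (bond order 0.68), C3-H3 is 1.55 Å long (0.18).

How do the two bonds to H3 share the work? The midpoints are these: C3-H3 is half changed at 52% of the stretch of the path in which the bonds change, and N1-H3 is half changed at 55% of that stretch. At the transition state, C3-H3 and N1-H3 are about equally far along. Regarding the sequence, the blind forecast that C3-H3 would change before N1-H3 along the path stays open: the calculation does not settle it. The forecast that the path would run in one stage holds: along the path the bonds change in one stage.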